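`COC[C:5]#[C:4][CH2:1][O:7][S@:3](C)=O>>COC[C:5](=[C:4]=[CH2:1])[S:3](C)(=O)=[O:7]`

`C[S@@:3](=O)[O:7][CH2:1][C:4]#[C:5]c1cccc(Cl)c1>>C[S:3](=O)(=[O:7])[C:5](c1cccc(Cl)c1)=[C:4]=[CH2:1]`

Read from left to right, both reactions drawn here are of one class: each is a [2,3] rearrangement of a propargyl sulfinate to an allenyl sulfone.

The methoxymethyl member and the 3-chlorophenyl member share one reacting chain of five atoms: C5, C4, C1, O7 and S3. In each reactant, C5 and C4 are the two carbons of an alkyne, C4 is bonded to the methylene carbon C1, and C1 carries O7, the ester oxygen of a methyl sulfinate. Sulfur S3 bears O7, a methyl group and an oxo oxygen. In the same step, the C5-S3 bond forms and the C1-O7 bond breaks. C5-C4 goes from a triple to a double bond, while C4-C1 and O7-S3 each rise to a double bond. The one group that is changed stands directly on C5, an atom that gains a bond. In the methoxymethyl member it is a methoxymethyl group, joined through its methylene carbon; in the 3-chlorophenyl member it is a 3-chlorophenyl group, joined through a ring carbon. The products are allenes built on C5, C4 and C1, with C1 as a methylene end. C5 carries the changed group and the sulfur of a methyl sulfone, in which S3 holds two oxygens.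

All barriers here come from one level, B3LYP-D3(BJ)/def2-SVP, in the gas phase; gaps of 1.0 kcal/mol or less are left uncalled; the geometries come from B3LYP-D3(BJ)/def2-SVP for both kinds of energy, the harmonic frequencies from the same level; a barrier means, for both members, the height above the reactant at its lowest located minimum; zero-point-corrected means that the zero-point energy of the harmonic vibrations is added to the electronic energy. In electronic energy the calculation gives 31.2 kcal/mol for the methoxymethyl member and 33.4 kcal/mol for the 3-chlorophenyl member; the gap is 2.2 kcal/mol, and the lower barrier is the methoxymethyl member's. The methoxymethyl member comes to a barrier of 30.6 kcal/mol in the zero-point-corrected energy, the 3-chlorophenyl member to one of 32.8 kcal/mol, a gap of 2.2 kcal/mol with the methoxymethyl member as the lower. The barriers move by -0.6 kcal/mol for the methoxymethyl member and by -0.6 kcal/mol for the 3-chlorophenyl member between electronic energy and the zero-point-corrected energy; the gap, the 3-chlorophenyl member's barrier less the methoxymethyl member's, stays at +2.2 kcal/mol: unchanged to the tenth. Across 41 counted pairs of 35 reactions in this class, the same change of the kind of energy moves a barrier by 0.8 kcal/mol in the median and a pair's gap by 0.1 kcal/mol, sizes without sign; eight of ten gaps move by 0.8 kcal/mol or less; of the 13 pairs whose gap is called in electronic energy, the order in the zero-point-corrected energy is the same in 12, the reverse in none and too close to call in 1; this pair is one of those counted. As for a further pair of this class, the gap in the zero-point-corrected energy is usually found within 0.8 kcal/mol of the gap in electronic energy; against a gap's 0.1 kcal/mol, a barrier's own median move is 0.8 kcal/mol: twice as much or more; how true the harmonic treatment is lies outside these numbers. With 0.0 kcal/mol, the move of this pair's gap lies within the allowance of 0.8 kcal/mol; the order of the two holds, with the methoxymethyl member the lower in electronic energy as in the zero-point-corrected energy.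

How often such an estimate holds was counted on some computed cases of the class; for further cases it may hold less often.

A basis as small as def2-SVP describes oxidised sulfur poorly. Outside that comparison, on the same geometries, the more reliable ωB97M-V/def2-TZVP gives electronic barriers of 24.9 kcal/mol for the methoxymethyl member and 27.9 kcal/mol for the 3-chlorophenyl member.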